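Which bonds have to be made, and which only give up order, in this reaction: `C[N-:5][N+:1]#[C:9]c1ccc(F)cc1.Cl[C:6]#[CH:7]>>C[n:5]1[n:1][c:9](-c2ccc(F)cc2)[cH:7][c:6]1Cl`? The step drawn here, read from left to right, is a 1,3-dipolar cycloaddition of a nitrile imine to an alkyne. You have two bonds to make, C9-C7 and N5-C6. Does anything break outright? Nothing does: every atom that is joined on the left is still joined on the right. C9-N1 is drawn as a triple bond on the left, and it drops to a double bond. C7-C6 is also drawn as a triple bond, and it drops to a double bond as well.

Now look at the molecules one at a time. What do you see in `C[N-:5][N+:1]#[C:9]c1ccc(F)cc1`? You see a chain of three reacting atoms: N5, N1 and C9. N5 carries a methyl group and the formal negative charge. N1, in the middle, carries the formal positive charge. C9 carries a phenyl ring with a fluorine at the para position. And what about the partner, `[CH:7]#[C:6]Cl`? This alkyne has two different ends: C6 carries chlorine and C7 carries hydrogen. Which end meets which atom? The labels tell you: C9 pairs with C7, the hydrogen end, and N5 pairs with C6, the chlorine end. At the saddle point, the reacting atoms form a ring of five atoms.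

What is new in the product, `C[n:5]1[n:1][c:9](-c2ccc(F)cc2)[cH:7][c:6]1Cl`? It has a five-membered ring with the two nitrogens side by side, and the formal charges are gone. N5 now bears C6 beside its methyl group, and C9 now bears C7 beside its aryl group.

Barriers from the separated molecules, in electronic energy, in the gas phase, on geometries optimised at B3LYP-D3(BJ)/def2-SVP. Between M06-2X/def2-TZVP and ωB97M-V/def2-TZVP this step's barrier moves by -1.6 kcal/mol: from 8.6 kcal/mol to 7.0 kcal/mol. Among the 103 steps of its class computed alike the median move is -1.5 kcal/mol; between -2.1 kcal/mol and -1.1 kcal/mol lie eight of ten: this step lies inside that span. For a next step of this class computed alike: add the class's median to the barrier at M06-2X/def2-TZVP and allow for 0.6 kcal/mol: so near the sum came to the barrier at ωB97M-V/def2-TZVP in eight of ten or more of these steps. For this step too the sum came within the allowance: 7.1 kcal/mol, 0.1 kcal/mol from its barrier at ωB97M-V/def2-TZVP.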